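Notes to self on the loss of dihydrogen from `CC[C@@H](C)OC`. The forecaster could see the drawn structures, the list of bonds that change, and the question asked. It could see nothing of the calculation: no length, no energy, no bond order.

What the drawing shows, written with labels: `CC[C@@H:7](C)[O:8][CH3:5]>>CC[C:7](C)=[O+:8][CH2-:5].[H][H]`. The ether oxygen O8 carries two carbons, the methine carbon C7 and the methoxy carbon C5. C7-H7 breaks and C5-H5 breaks. H7-H5 forms, giving `[H][H]`. In the drawn product `[CH2-:5][O+:8]=[C:7](C)CC` the oxygen bears a formal positive charge and C5 a formal negative charge, and C7-O8 rises to a double bond. The reacting atoms H5, C5, O8, C7 and H7 make up the ring at the saddle point.

Now the forecaster's reasoning. The forecaster judged the charge-separated product to be strongly destabilised against the neutral ether, since it mistakenly thought that nothing spreads the two charges out, whereas resonance in this carbonyl ylide shares the negative charge between C5 and C7. It reasoned that a product lying so high above the reactant would give a transition state that looks like the product, so a late one was expected. Both bonds from carbon to hydrogen were expected to be much elongated there. The forecaster thought that H5 would have to leave C5 as a proton, and it argued that this is costly, so C5-H5 should be the one stretched the most. The forecaster mistakenly argued that both of these bonds are ordinary and unweakened (the adjacent ether oxygen in fact weakens them), and it pictured poor overlap in the cyclic arrangement. The barrier should then be very large, in the forecaster's view.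

The data set of Grambow, Pattanaik and Green reports no path followed down from this saddle point; it checked that the motion of the imaginary mode fits the bonds that change. The saddle point and the energies at B97-D3/def2-mSVP are the set's: enthalpies in the gas phase, each side as the set optimised it, the molecules of a side together as one complex. Ours, at B3LYP-D3(BJ)/def2-SVP on the set's geometries, are the bond orders (Wiberg, IAO basis), the IAO charges and any energy named at that level.

Geometry before energy. The methoxy side has a C5-H5 distance of 1.11 Å in the reactant, and the optimised saddle point shows a C5-H5 distance of 1.80 Å at the transition state. On this length: the forecast of 1.65 Å for C5-H5 came out 0.15 Å too short, which counts as a hit. The methine side has a C7-H7 distance of 1.11 Å in the reactant, and in the saddle-point structure I find a C7-H7 distance of 1.90 Å at the transition state. The forecast of 1.55 Å for C7-H7 came out 0.35 Å too short. The guess that C5-H5 would be stretched the most did not hold: C7-H7 is the longer of the two. For the new bond, the saddle point has an H7-H5 distance of 0.84 Å, to be set beside an H7-H5 distance of 0.75 Å in the products' complex.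

Bond orders next. The computed values are a bond order of 0.25 for C5-H5 at the transition state and a bond order of 0.22 for C7-H7, with a bond order of 0.72 for H7-H5. The carbon-oxygen bond comes with a bond order of 1.20 for C7-O8. As shares of the change: C5-H5 stands at 75% of its change in bond order, C7-H7 stands at 78% of its change in bond order, and H7-H5 stands at 73% of its change in bond order. H7-H5, C5-H5 and C7-H7 are about equally far along at the transition state, and the calculation assigns a synchronicity of 0.99 at the transition state. Where the saddle point sits between the two sides: the blind forecast that the transition state would be late holds: the saddle point is late.

Charges, each atom in both pictures. There is C5 with a charge of -0.17 e in the reactant and H5 with a charge of 0.11 e; the saddle point has C5 with a charge of -0.22 e at the transition state and H5 with a charge of 0.00 e. These charges do not bear out the guess that H5 would leave as a proton.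

The mode at the saddle point has a single imaginary frequency of 558i cm-1.

Energies to close. The step comes with a reaction energy of 61.2 kcal/mol. For the way back there is a reverse barrier of 3.9 kcal/mol above the products' complex. In the forward direction the calculation gives a 65.1 kcal/mol barrier above the reactant. For my calibration record, the blind forecast of 98.0 kcal/mol for the barrier came out 32.9 kcal/mol too high.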